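`N#CC[C:2](CC#N)=[S+:8][O-:5].FC(F)(F)OC[C:6]#[CH:1]>>N#CC[C:2]1(CC#N)[S:8][O:5][CH:1]=[C:6]1COC(F)(F)F`

`N#CC[C:2](CC#N)=[S+:8][O-:5].FC(F)(F)C[C:6]#[CH:1]>>N#CC[C:2]1(CC#N)[S:8][O:5][CH:1]=[C:6]1CC(F)(F)F`

As drawn, from left to right, either reaction is a 1,3-dipolar cycloaddition of a sulfine (a thiocarbonyl oxide) to an alkyne.

One swap separates the two: the trifluoromethoxy member's alkyne has an oxygen atom between its methylene carbon and the trifluoromethyl carbon, and the trifluoromethyl member's alkyne has those two carbons bonded directly. Everything else in the drawings is identical, and the atom labels are the same in both reactions.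

Both use the same sulfine. C2 carries two cyanomethyl arms and a double bond to S8, and S8 carries O5, with a positive charge drawn on S8 and a negative one on O5. Each alkyne is terminal: C1 bears the hydrogen, and C6 bears the methylene carbon.

Two bonds form, C2-C6 and O5-C1, and no bond breaks in the drawing. C2-S8 drops to a single bond. C6-C1 is a triple bond in the alkyne and a double bond in the product.

Note for later: the changed group stands on the methylene carbon, and that carbon stands on C6. The group therefore sits further off, with one atom between it and a reacting atom.

Each product is a five-membered ring of C2, S8, O5, C1 and C6, neutral as drawn. C2 holds both cyanomethyl arms, C1 keeps its hydrogen, and C6 carries the methylene carbon with its group.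

Both levels use one set of geometries, optimised at B3LYP-D3(BJ)/def2-SVP; all barriers here are electronic energies in the gas phase; both members' barriers are counted from the separated molecules; gaps of 1.0 kcal/mol or less are left uncalled.

The trifluoromethoxy member's barrier stands at 22.2 kcal/mol and the trifluoromethyl member's at 23.7 kcal/mol at M06-2X/def2-TZVP; the trifluoromethoxy member's is the lower by 1.5 kcal/mol.

At ωB97M-V/def2-TZVP one finds a barrier of 21.3 kcal/mol for the trifluoromethoxy member and of 23.0 kcal/mol for the trifluoromethyl member; the gap is 1.7 kcal/mol, and the lower barrier is the trifluoromethoxy member's.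

From M06-2X/def2-TZVP to ωB97M-V/def2-TZVP the trifluoromethoxy member's barrier moves by -0.9 kcal/mol and the trifluoromethyl member's by -0.7 kcal/mol; the gap, the trifluoromethyl member's barrier less the trifluoromethoxy member's, goes from +1.5 kcal/mol to +1.7 kcal/mol: a move of 0.2 kcal/mol.

Taking the counted pairs of the class together, 566 pairs of 461 reactions, a single barrier moves by a median of 0.6 kcal/mol, the gap of a pair by a median of 0.2 kcal/mol, signs left aside; eight of ten gaps stay within 0.5 kcal/mol; of the 259 pairs whose gap is called at M06-2X/def2-TZVP, the order at ωB97M-V/def2-TZVP is the same in 251, the reverse in none and too close to call in 8; this pair is among those counted.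

If a further pair of this class is in question, the estimate of the gap at ωB97M-V/def2-TZVP is the gap at M06-2X/def2-TZVP, to within 0.5 kcal/mol in eight cases of ten; against a gap's 0.2 kcal/mol, a barrier's own median move is 0.6 kcal/mol: twice as much or more; none of these numbers says how accurate either level is.

The gap of this pair moves by 0.2 kcal/mol, which lies within the 0.5 kcal/mol that covers eight cases of ten; the pair's order holds: the trifluoromethoxy member has the lower barrier at M06-2X/def2-TZVP and at ωB97M-V/def2-TZVP.

How often such an estimate holds was counted on some computed cases of the class; for further cases it may hold less often.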